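In `C=C([N:6]=[C:8]=C)[N:3](C)C>>C=C1[N:6]=[C:8]([CH2-])[N+:3]1(C)C` the bond to be made is N3-C8, and it joins two atoms of one molecule. A carbon-nitrogen bond forms and a carbon-carbon double bond becomes a single bond: this pattern the step shares with the other members of its class, steps that start from one molecule, all from a public data set, all recomputed at one level. The class takes in which changing bonds share an atom and leaves out all else in a structure; in size the members go up to 10 non-hydrogen atoms. The reactant is a ketenimine. Its terminal methylene carbon is double-bonded to C8, and C8 is double-bonded to N6, so C8 carries two double bonds and bears no further group. N6 has a single bond to an unlabelled carbon, and that carbon bears a methylene end through a double bond and N3 through a single bond. N3 is a neutral tertiary amine nitrogen with three single bonds, two of them to methyl groups. N3 and C8 stand at the two ends of the chain that runs through the unlabelled carbon and N6. When N3-C8 forms, a ring of four atoms closes: N3, C8, N6 and the unlabelled carbon, with the methylene end of that carbon outside the ring. N3 now bears four single bonds and a formal positive charge. C8 now bears N3, N6 and a methylene end joined by a single bond, and that end carries a formal negative charge. One level throughout, B3LYP-D3(BJ)/def2-SVP, gas phase, geometries and harmonic frequencies included; in this class one molecule passes through the saddle point; each barrier is taken from the minimum at the reactant end of the path. No vibration is ever at rest; what all of them keep at absolute zero is the zero-point energy, and its change enters the barrier. For this step the calculation gives 31.0 kcal/mol in electronic energy and 30.2 kcal/mol with zero-point energy: its correction is -0.8 kcal/mol. 77 steps of the class are counted: their median correction is -2.0 kcal/mol, and four of five run from -2.7 kcal/mol to -1.3 kcal/mol; this step's correction lies over that range. An estimate for a further step of the class: its electronic barrier with 2.0 kcal/mol taken off, give or take 0.7 kcal/mol; at least four counted steps in five bear that out. The rule's answer for this step is 29.0 kcal/mol, the calculated barrier 30.2 kcal/mol; they part by 1.2 kcal/mol: outside the margin.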